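The drawn structures say which groups sit at the reacting atoms: `N1C(C)(C)[C@H](NCC(C)C)Oc2ccc([c:5](c21)[O-:1])C(c1ccccc1)=O.[CH3:8][Cl:6]>>CC(C)CN[C@@H]1Oc2c([c:5](c(cc2)C(c2ccccc2)=O)[O:1][CH3:8])NC1(C)C.[Cl-:6]`. In the substrate, O1 bears the formal negative charge and sits on the ring carbon C5. One ring neighbour of C5 carries the benzoyl group; the other carries the ring nitrogen, which is bonded to hydrogen and to a carbon with two methyl groups. The ring that holds this nitrogen also holds an oxygen and carries an isobutylamino group. In the chloromethane, C8 is a methyl carbon bonded to Cl6.

As drawn, the step is a displacement of halide from an alkyl halide by an aryloxide.

Two bonds are at stake: O1-C8 forms and C8-Cl6 breaks. In the product O1 carries the methyl group, and Cl6 stands as chloride.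

The forecaster reasoned that the charge on O1 would spread into the ring and above all into the benzoyl carbonyl. It reasoned that such a stabilised anion would be less willing to donate. The forecaster expected a barrier slightly above that of a plain phenoxide. The forecaster pictured a stretched C8-Cl6 bond at the transition state, and it expected an O1-C8 distance typical of a weak oxygen nucleophile attacking chloromethane.

The origin of energies and geometries is OrbMol v2 (a neural network potential). For this step, counting starts at the complex of the two partners, in gas-phase electronic energy, if nothing else is said. Charges and Wiberg bond orders stem from GFN2-xTB.

The bond to be broken is the place to begin: the optimised reactant has C8-Cl6 measuring 1.80 Å in the path's first minimum. The saddle point has an O1-C8 distance of 2.01 Å and C8-Cl6 at 2.27 Å at the transition state. At the forming bond, the forecast of 1.95 Å for O1-C8 lay 0.06 Å too short. The forecast of 2.13 Å for C8-Cl6 came out 0.14 Å too short. The product has an O1-C8 length of 1.43 Å at the product end. The computed bond orders are a bond order of 0.38 for O1-C8 at the saddle point, a bond order of 0.49 for C8-Cl6 and a bond order of 1.28 for C5-O1.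

Which partner gives up electrons? The substrate has given up charge at the transition state, and the chloromethane has taken up charge at the saddle point.

Last comes the height of the step. The climb comes out as a barrier of 19.3 kcal/mol. The blind guess of 23.0 kcal/mol for the barrier came out 3.7 kcal/mol too high. The path began from one initial conformer. The potential stands in for ωB97M-V in def2-TZVPD.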